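`Clc1ccc([N:4]=[N+:2]=[N-:3])cc1.C[C:9]1=[CH:6]C1`

As drawn, the azide carries its para-chlorophenyl ring on N4, with N2 in the middle of the three nitrogens and N3 at the open end. The three-membered carbocycle has a methyl group on C9 and a hydrogen on C6, and a methylene carbon joins these two. For naming, partner A is `[N-:3]=[N+:2]=[N:4]c1ccc(Cl)cc1`, which bears N2, N3 and N4, and partner B is `C[C:9]1=[CH:6]C1`, which bears C6 and C9. The whole change is `Clc1ccc([N:4]=[N+:2]=[N-:3])cc1.C[C:9]1=[CH:6]C1>>C[C@:9]12C[C@H:6]1[N:4](c1ccc(Cl)cc1)[N:2]=[N:3]2`. Two bonds are made: N4-C6 forms and N3-C9 forms, and a five-membered ring with three nitrogens is fused onto the small carbocycle. In the drawings C6-C9 and N2-N4 each drop to a single bond.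

What would one expect from these drawings alone? The forecaster reasoned that the small ring would release its tension on addition, so that the climb should be an easy one. The forecaster thought that the chlorinated aryl group would not get in the way. On the timing of the two new bonds, the forecaster argued that the methyl group would make C9 the more encumbered end. It mistook N4 for the electrophilic end of the azide and N3 for the nucleophilic one, whereas in an azide the substituted nitrogen is the nucleophilic end and the terminal nitrogen the electrophilic one. The bond from N4 to the unsubstituted C6 was therefore expected to be the shorter and the more advanced, and the bond from N3 to C9 was expected to stay long.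

The geometry of the saddle point comes next. The reacting atoms form a ring of five there, and the optimised structure has 2.27 Å for N4-C6 and 2.23 Å for N3-C9 at the transition state. For the bond at the aryl-bearing nitrogen, the forecast of 2.15 Å for N4-C6 was 0.12 Å too short, which counts as a hit. The forecast of 2.40 Å for N3-C9 was 0.17 Å too long.

Distances alone say nothing about how much bonding has set in, and bond orders are needed for that; charges are IAO charges and bond orders are Wiberg bond orders in the IAO basis, at B3LYP-D3(BJ)/def2-SVP. In these terms, the bond order of N4-C6 at the transition state, 0.24, and that of N3-C9, 0.26, are about the same. As to which of the two has gone further, the blind forecast that N4-C6 would be further along than N3-C9 at the transition state does not hold: at the transition state, N3-C9 and N4-C6 are about equally far along. On the position along the path, the two forming bonds have made 25% of their change in bond order on average at the transition state, and the saddle point is early.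

What does it cost to reach this geometry? A convention is needed here: barriers are counted from the complex of the two partners; unless something else is named they are given in electronic energy with zero-point energy, in the gas phase, at ωB97X-D/def2-TZVP//B3LYP-D3(BJ)/def2-SVP. Bending the two molecules is one part of the price, and the electronic distortion energy of partner A at B3LYP-D3(BJ)/def2-SVP in the gas phase, 15.9 kcal/mol, is larger than that of partner B, 6.2 kcal/mol. For the climb itself the calculation finds a 21.8 kcal/mol barrier in electronic energy with zero-point energy above the complex of the two partners at ωB97X-D/def2-TZVP//B3LYP-D3(BJ)/def2-SVP in the gas phase. The choice of functional and basis set bears on this value: with the saddle point and the minima on both sides kept as optimised at B3LYP-D3(BJ)/def2-SVP, the barrier in electronic energy with zero-point energy above the complex of the two partners in the gas phase comes to 16.1 kcal/mol at B3LYP-D3(BJ)/def2-SVP, 15.8 kcal/mol at PBE0-D3(BJ)/def2-SVP, 17.2 kcal/mol at PBE0-D3(BJ)/def2-TZVP, 19.8 kcal/mol at ωB97X-D/def2-SVP and 21.8 kcal/mol at ωB97X-D/def2-TZVP. Regarding the height, the blind forecast of 12.0 kcal/mol for the barrier in electronic energy with zero-point energy above the complex of the two partners at ωB97X-D/def2-TZVP//B3LYP-D3(BJ)/def2-SVP in the gas phase was 9.8 kcal/mol too low. The step ends with a reaction energy of -45.4 kcal/mol in electronic energy with zero-point energy between the minima at the two ends of the path at ωB97X-D/def2-TZVP//B3LYP-D3(BJ)/def2-SVP in the gas phase.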